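`CC(C)O[C@H]1C[C@:4]2(C)[N:1]=[N:9][C@H:6]1[N:7]=[N:2]2`

What becomes of C4-N2 and N7-C6 in `CC(C)O[C@H]1C[C@:4]2(C)[N:1]=[N:9][C@H:6]1[N:7]=[N:2]2>>CC(C)O[C@H]1C[C:4](C)=[N:1][N:9]=[CH:6]1.[N:7]#[N:2]`, and which bonds have to be made?

As drawn, from left to right, this step is a retro-Diels-Alder loss of dinitrogen from the bridged adduct of an azine and an alkene or allene.

What stands on the left? The reactant `CC(C)O[C@H]1C[C@:4]2(C)[N:1]=[N:9][C@H:6]1[N:7]=[N:2]2` is a bicycle with C4 and C6 as its bridgeheads. Three bridges of two atoms each join them: N1 and N9 with a double bond between them, N2 and N7 with a double bond between them, and a pair of carbons, one a methylene and the other the ring carbon with the isopropoxy group. That ring carbon is the neighbour of C6. C4 bears a methyl group, and C6 bears a hydrogen.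

What leaves? C4-N2 breaks, and N7-C6 breaks. The whole bridge of N2 and N7 departs as dinitrogen, `[N:7]#[N:2]`, in which N2-N7 rises to a triple bond.

What stays behind? The second product is `C[C:4]1=[N:1][N:9]=[CH:6][C@@H](OC(C)C)C1`, a single six-membered ring made of C4, N1, N9, C6 and the two bridge carbons.

Which bonds are new? No pair of atoms is newly joined, and the new bonds are second bonds between atoms already linked. C4-N1 rises to a double bond. C6-N9 rises to a double bond as well. N9-N1 drops to a single bond. C4 and C6 are stereocentres on the left and carry no stereo mark on the right, where the carbon with the isopropoxy group is the one stereocentre of the ring.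

Throughout this class one molecule becomes two; both reaction energies are differences between the separate, relaxed molecules of the two sides, product side less reactant side; energies, geometries and harmonic frequencies alike come from B3LYP-D3(BJ)/def2-SVP, gas phase. The electronic reaction energy of this step, -31.6 kcal/mol, becomes -35.7 kcal/mol with zero-point energy: the correction amounts to -4.1 kcal/mol. The correction is a change in zero-point energy, the energy that every vibration keeps even at absolute zero: two molecules made from one have fewer vibrations together than the one had. Whatever the class, over 8,144 computed steps in which one molecule becomes two, the largest with 24 non-hydrogen atoms, the corrections centre on a median of -3.8 kcal/mol, with four in five between -5.0 kcal/mol and -2.4 kcal/mol; where no class is known, take 3.8 kcal/mol off the electronic reaction energy and keep a margin of 1.4 kcal/mol. Among 538 counted steps of this class the median correction is -4.1 kcal/mol; -4.4 kcal/mol to -3.8 kcal/mol holds four in five; this step lies inside that range. On a further step of the class the estimate of the reaction energy with zero-point energy is its electronic reaction energy less 4.1 kcal/mol, give or take 0.3 kcal/mol, that range's farthest reach from its median; it is the correction's spread that the margin measures: how accurate the reaction energy is at this level is another matter. Worked on this step, the rule by the count of molecules gives -35.4 kcal/mol; computed: -35.7 kcal/mol; 0.3 kcal/mol apart, inside the count's margin of 1.4 kcal/mol. With the class's median, -31.6 kcal/mol less 4.1 kcal/mol, the estimate for this step, -35.7 kcal/mol, meets the computed value to the tenth; the nearer estimate is the class's.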